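Here is my reaction, `CC(=O)OCC(C)(C)[c:1]1[n:5][s:2][c:9](=O)[o:6]1>>CC(=O)OCC(C)(C)[C:1]#[N+:5][S-:2].O=[C:9]=[O:6]`: how high is its barrier, and what does its transition state look like?

The forecaster thought that the five-membered ring would simply unzip, with two bonds going at once. The step drawn here, read from left to right, is a loss of carbon dioxide from a 1,3,4-oxathiazol-2-one to a nitrile sulfide.

Take a pencil and trace the drawing with me. The ring holds C1, N5, S2, C9 and O6. C9 also carries a carbonyl oxygen outside the ring. C1 carries a quaternary carbon with two methyl groups and a methylene that leads to the ester group. C1-O6 breaks and S2-C9 breaks. C9 departs with O6 and the carbonyl oxygen as carbon dioxide. C1, N5 and S2 remain as a chain, with C1 and N5 drawn with a triple bond, a formal plus charge on N5 and a formal minus charge on S2.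

Now put yourself where the forecaster stood, with only these structures on the desk. The forecaster reasoned that carbon dioxide would depart as a stable closed-shell molecule. It argued that the nitrile sulfide left over would be a high-energy species. The forecaster judged the quaternary carbon and the remote ester group to be spectators, so the barrier should be essentially that of the parent heterocycle. It reasoned that the ring would lose its stabilisation on opening and that a polar nitrile sulfide would have to be made, so the step should be slow and need sustained heating.

For the lengths, the forecaster expected the two bonds to differ because they are of different kinds. It thought of C1-O6 as part of a carbonate-like linkage. It reasoned that the triple bond developing at C1 would pull electron density toward nitrogen. That should stretch C1-O6 well past its normal length. S2-C9 was thought to be the softer and longer bond. It should stretch by a smaller fraction of its own length and still reach a larger absolute distance.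

Finally, the forecaster judged the step to be roughly thermoneutral to mildly endothermic. It concluded that the transition state should sit near the middle of the path, with both bonds substantially broken but neither fully.

Now we walk along the path with the calculation, and we take the geometry before any energy. For the carbon-oxygen bond the computed path starts from C1-O6 at 1.36 Å at the reactant end of the path and reaches C1-O6 at 2.02 Å at the transition state. The forecast of 2.00 Å for C1-O6 is 0.02 Å shorter than the calculated value and counts as a hit. On the sulfur side the same path holds S2-C9 at 1.79 Å at the reactant end of the path and then S2-C9 at 2.24 Å at the transition state. The forecast of 2.35 Å for S2-C9 is 0.11 Å longer than the calculated value and counts as a hit.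

Bond orders and charges come next. For these figures, charges are IAO charges and bond orders are Wiberg bond orders in the IAO basis, at B3LYP-D3(BJ)/def2-SVP. The saddle point carries C1-O6 with a bond order of 0.28 at the transition state and S2-C9 with a bond order of 0.49. Elsewhere in the ring it carries C1-N5 with a bond order of 2.27 and C9-O6 with a bond order of 1.55.

How far has each breaking bond come? C1-O6 has made 74% of its change in bond order, and S2-C9 has made 52% of its change in bond order. The two breaking bonds have made 63% of their change in bond order on average, with a synchronicity of 0.83 at the transition state. C1-O6 is further along than S2-C9 at the transition state. The blind forecast that the transition state would be central does not hold: the saddle point is late. The path has a single stage.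

What happens to the charges on the way up? We take each atom at both points. The charges begin with O6 with a charge of -0.29 e at the reactant end of the path, moving to O6 with a charge of -0.43 e at the transition state. On the sulfur end we meet S2 with a charge of 0.33 e at the reactant end of the path and then S2 with a charge of 0.06 e at the transition state. The departing carbon gives C9 with a charge of 0.38 e at the reactant end of the path and then C9 with a charge of 0.53 e at the transition state.

Now we can ask about the energy. Throughout, barriers are counted from the minimum at the reactant end of the path; unless something else is named they are given in electronic energy with zero-point energy, in the gas phase, at ωB97M-V/def2-TZVP//B3LYP-D3(BJ)/def2-SVP. The balance of the whole step is a reaction energy in electronic energy with zero-point energy between the minima at the two ends of the path at ωB97M-V/def2-TZVP//B3LYP-D3(BJ)/def2-SVP in the gas phase that comes to 15.5 kcal/mol. At this level, the step is more endothermic than the forecaster expected.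

The surrounding medium comes next. Going from the gas phase to the SMD (solvation model based on density) continuum model of acetonitrile at B3LYP-D3(BJ)/def2-SVP, in electronic energy, lowers the barrier, counted from the reactant at its lowest located minimum, by 1.9 kcal/mol. Going from the gas phase to the SMD (solvation model based on density) continuum model of toluene at B3LYP-D3(BJ)/def2-SVP, in electronic energy, moves the barrier, counted from the reactant at its lowest located minimum, by 0.8 kcal/mol, which counts as about the same.

Last comes the height of the climb. Across the methods, the barrier in electronic energy with zero-point energy above the minimum at the reactant end of the path in the gas phase, always with the saddle point and the minima on both sides as optimised at B3LYP-D3(BJ)/def2-SVP, comes to 32.2 kcal/mol at B3LYP-D3(BJ)/def2-SVP, 32.7 kcal/mol at B3LYP/6-31G(d), 32.7 kcal/mol at B3LYP-D3(BJ)/6-31G(d), 31.4 kcal/mol at B3LYP-D3(BJ)/def2-TZVP and 39.5 kcal/mol at ωB97M-V/def2-TZVP. The blind forecast of 33.0 kcal/mol for the barrier in electronic energy with zero-point energy above the minimum at the reactant end of the path at ωB97M-V/def2-TZVP//B3LYP-D3(BJ)/def2-SVP in the gas phase lies 6.5 kcal/mol under the calculated value.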